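What is the barrier of the step `COc1ccc([C:1]2=[C:2](C(F)(F)F)[CH2:3][O:5][C:8](=O)[CH2:9]2)cc1>>COc1ccc([C:1]([C:2](C(F)(F)F)=[CH2:3])=[CH2:9])cc1.O=[C:8]=[O:5]`, and how many correct numbers can that word stand for?

Two bonds break, C9-C8 and C3-O5. C9-C1 rises to a double bond, and C2-C3 rises to a double bond. O5-C8 rises to a double bond as well, and C1-C2 drops to a single bond. The reactant holds a six-membered ring with one oxygen atom in it. C1 bears the aryl group and C2 the trifluoromethyl group. C8 and O5 leave as carbon dioxide, and C9, C1, C2 and C3 remain as a chain of four carbons.

The step drawn here, read from left to right, is a retro-hetero-Diels-Alder loss of carbon dioxide from a 3,6-dihydro-2-pyranone to a diene.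

How high is the saddle point above the reactant? Does that height change with the kind of energy, and with the level of theory on the same geometries?

Barriers are counted from the reactant at its lowest located minimum; unless something else is named they are given in electronic energy, in the gas phase, at ωB97M-V/def2-TZVP//B3LYP-D3(BJ)/def2-SVP. The calculation gives a barrier of 43.3 kcal/mol in electronic energy above the reactant at its lowest located minimum at ωB97M-V/def2-TZVP//B3LYP-D3(BJ)/def2-SVP in the gas phase.

Now the kind of energy, step by step from that bare electronic value. Zero-point energy is the energy of vibration that every molecule retains at absolute zero. With this term included, the step has a barrier of 41.1 kcal/mol in electronic energy with zero-point energy above the reactant at its lowest located minimum at ωB97M-V/def2-TZVP//B3LYP-D3(BJ)/def2-SVP in the gas phase. On the level of the geometry itself, going from electronic energy to electronic energy with zero-point energy at B3LYP-D3(BJ)/def2-SVP in the gas phase lowers the barrier, counted from the reactant at its lowest located minimum, by 2.2 kcal/mol. Enthalpy is the next kind, and the step shows a barrier of 41.1 kcal/mol in enthalpy above the reactant at its lowest located minimum at ωB97M-V/def2-TZVP//B3LYP-D3(BJ)/def2-SVP in the gas phase. On the level of the geometry, going from electronic energy to enthalpy at B3LYP-D3(BJ)/def2-SVP in the gas phase lowers the barrier, counted from the reactant at its lowest located minimum, by 2.2 kcal/mol.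

Free energy comes next, and the harmonic treatment yields a barrier of 41.5 kcal/mol in free energy (harmonic, 1 atm) above the reactant at its lowest located minimum at ωB97M-V/def2-TZVP//B3LYP-D3(BJ)/def2-SVP in the gas phase. Its counterpart on the level of the geometry is this: going from electronic energy to free energy (harmonic, 1 atm) at B3LYP-D3(BJ)/def2-SVP in the gas phase lowers the barrier, counted from the reactant at its lowest located minimum, by 1.8 kcal/mol. The treatment of the low modes is a further setting, and here the step has a barrier of 41.3 kcal/mol in free energy (low modes after Grimme, 1 atm) above the reactant at its lowest located minimum at ωB97M-V/def2-TZVP//B3LYP-D3(BJ)/def2-SVP in the gas phase. The standard state remains. Changing it in the harmonic treatment gives a barrier of 41.5 kcal/mol in free energy (harmonic, 1 M) above the reactant at its lowest located minimum at ωB97M-V/def2-TZVP//B3LYP-D3(BJ)/def2-SVP in the gas phase. Changing it with the low modes treated after Grimme gives a barrier of 41.3 kcal/mol in free energy (low modes after Grimme, 1 M) above the reactant at its lowest located minimum at ωB97M-V/def2-TZVP//B3LYP-D3(BJ)/def2-SVP in the gas phase. For this last kind, going from electronic energy to free energy (low modes after Grimme, 1 M) at B3LYP-D3(BJ)/def2-SVP in the gas phase lowers the barrier, counted from the reactant at its lowest located minimum, by 2.0 kcal/mol.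

The geometries now stay fixed and the electronic method changes. On the geometries optimised at B3LYP-D3(BJ)/def2-SVP, the saddle point's and those of the minima on both sides, the barrier in electronic energy above the reactant at its lowest located minimum in the gas phase comes to 36.9 kcal/mol at B3LYP-D3(BJ)/def2-SVP, 42.3 kcal/mol at PBE0-D3(BJ)/def2-SVP, 41.3 kcal/mol at ωB97X-D/6-311+G(d,p), 45.3 kcal/mol at ωB97X-D/def2-SVP and 43.3 kcal/mol at ωB97M-V/def2-TZVP. Each of the following comparisons starts from the level of the geometry. The first of them is this: going from B3LYP-D3(BJ)/def2-SVP to PBE0-D3(BJ)/def2-SVP//B3LYP-D3(BJ)/def2-SVP, in electronic energy in the gas phase, raises the barrier, counted from the reactant at its lowest located minimum, by 5.5 kcal/mol. The second is this: going from B3LYP-D3(BJ)/def2-SVP to ωB97X-D/6-311+G(d,p)//B3LYP-D3(BJ)/def2-SVP, in electronic energy in the gas phase, raises the barrier, counted from the reactant at its lowest located minimum, by 4.4 kcal/mol. The third is its partner: going from B3LYP-D3(BJ)/def2-SVP to ωB97X-D/def2-SVP//B3LYP-D3(BJ)/def2-SVP, in electronic energy in the gas phase, raises the barrier, counted from the reactant at its lowest located minimum, by 8.4 kcal/mol.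

Where does the step lead? The products are the diene `C=C(C(=C)C(F)(F)F)c1ccc(OC)cc1` and carbon dioxide `O=C=O`.

The step has a -1.9 kcal/mol reaction energy in electronic energy between the minima at the two ends of the path at B3LYP-D3(BJ)/def2-SVP in the gas phase.

The path has a -1.9 kcal/mol reaction energy in electronic energy between the minima at the two ends of the path at ωB97M-V/def2-TZVP//B3LYP-D3(BJ)/def2-SVP in the gas phase.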